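`C[c:8]1[n:5][n:4][n:1](C2CC2)[n:2]1`

A methyl group sits on C8 and a cyclopropyl group sits on N1 of a five-membered ring. N2 lies between these two substituted atoms, while N4 and N5 carry no group. The step is drawn as `C[c:8]1[n:5][n:4][n:1](C2CC2)[n:2]1>>C[C:8]#[N+:2][N-:1]C1CC1.[N:5]#[N:4]`.

The step drawn here, read from left to right, is a loss of dinitrogen from a 2,5-disubstituted tetrazole to a nitrile imine.

What must change? C8-N5 and N1-N4 break, so N4 and N5 leave as dinitrogen. The atoms C8, N2 and N1 stay joined in the nitrile imine.

What could one foresee from these structures? The forecaster reasoned that the ring had to give up its stabilisation with two bonds breaking at once. The forecaster judged that the methyl and cyclopropyl groups would each lower the barrier a little. It reasoned that the nitrile imine would be a high-energy, charge-separated species. The triple bond of dinitrogen should recover a large part of that cost but not all of it, so the step should end uphill.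

How high does the saddle point stand? Energies are given in electronic energy at ωB97M-V/def2-TZVP//B3LYP-D3(BJ)/def2-SVP in the gas phase, unless something else is named, and a barrier is counted from the reactant at its lowest located minimum. The calculation gives a barrier of 51.1 kcal/mol in electronic energy above the reactant at its lowest located minimum at ωB97M-V/def2-TZVP//B3LYP-D3(BJ)/def2-SVP in the gas phase. The blind forecast of 43.0 kcal/mol for the barrier in electronic energy above the reactant at its lowest located minimum at ωB97M-V/def2-TZVP//B3LYP-D3(BJ)/def2-SVP in the gas phase lies 8.1 kcal/mol under the calculated value.

From where is the climb counted? Taken from the end of the path itself, the count comes to a barrier of 51.1 kcal/mol in electronic energy above the minimum at the reactant end of the path at ωB97M-V/def2-TZVP//B3LYP-D3(BJ)/def2-SVP in the gas phase.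

What do other levels make of the same geometries? The barrier in electronic energy above the reactant at its lowest located minimum in the gas phase, always with the saddle point and the minima on both sides as optimised at B3LYP-D3(BJ)/def2-SVP, comes to 43.8 kcal/mol at B3LYP-D3(BJ)/def2-SVP, 42.8 kcal/mol at B3LYP/6-31G(d), 50.9 kcal/mol at ωB97X-D/6-311+G(d,p), 54.5 kcal/mol at ωB97X-D/def2-SVP and 51.1 kcal/mol at ωB97M-V/def2-TZVP. Each can also be set against the level of the geometries. Set against B3LYP-D3(BJ)/def2-SVP, B3LYP/6-31G(d)//B3LYP-D3(BJ)/def2-SVP moves the barrier, counted from the reactant at its lowest located minimum, by 1.0 kcal/mol, which counts as about the same, both in electronic energy in the gas phase. Next, set against B3LYP-D3(BJ)/def2-SVP, ωB97X-D/6-311+G(d,p)//B3LYP-D3(BJ)/def2-SVP raises the barrier, counted from the reactant at its lowest located minimum, by 7.1 kcal/mol, both in electronic energy in the gas phase. Then, set against B3LYP-D3(BJ)/def2-SVP, ωB97X-D/def2-SVP//B3LYP-D3(BJ)/def2-SVP raises the barrier, counted from the reactant at its lowest located minimum, by 10.7 kcal/mol, both in electronic energy in the gas phase.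

What does a surrounding medium do? Going from the gas phase to a conductor-like polarizable continuum model of toluene at B3LYP-D3(BJ)/def2-SVP, in electronic energy, raises the barrier, counted from the reactant at its lowest located minimum, by 1.2 kcal/mol. In the second model, going from the gas phase to the SMD (solvation model based on density) continuum model of toluene at B3LYP-D3(BJ)/def2-SVP, in electronic energy, raises the barrier, counted from the reactant at its lowest located minimum, by 2.0 kcal/mol. A polar continuum comes next: going from the gas phase to a conductor-like polarizable continuum model of acetonitrile at B3LYP-D3(BJ)/def2-SVP, in electronic energy, raises the barrier, counted from the reactant at its lowest located minimum, by 2.0 kcal/mol. Finally, going from the gas phase to the SMD (solvation model based on density) continuum model of acetonitrile at B3LYP-D3(BJ)/def2-SVP, in electronic energy, raises the barrier, counted from the reactant at its lowest located minimum, by 2.9 kcal/mol.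

Where does the step lead? The path ends with a 26.4 kcal/mol reaction energy in electronic energy between the minima at the two ends of the path at ωB97M-V/def2-TZVP//B3LYP-D3(BJ)/def2-SVP in the gas phase. Its geometry level gives a 24.5 kcal/mol reaction energy in electronic energy between the minima at the two ends of the path at B3LYP-D3(BJ)/def2-SVP in the gas phase. The separated sides show a 27.8 kcal/mol reaction energy in electronic energy between the separate, relaxed molecules of the two sides at ωB97M-V/def2-TZVP//B3LYP-D3(BJ)/def2-SVP in the gas phase. The blind forecast of 27.0 kcal/mol for the reaction energy in electronic energy between the separate, relaxed molecules of the two sides at ωB97M-V/def2-TZVP//B3LYP-D3(BJ)/def2-SVP in the gas phase lies 0.8 kcal/mol under the calculated value and counts as a hit.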